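`O=c1o[cH:1][cH:5][cH:9][cH:7]1.C1CC1[C:3]#[CH:2]`

Student: What has to happen to the bonds when this pyrone meets the alkyne?

Tutor: Two bonds have to be made, C7-C3 and C1-C2, and none has to be broken outright: `O=c1o[cH:1][cH:5][cH:9][cH:7]1.C1CC1[C:3]#[CH:2]>>O=C1O[C@@H:1]2[CH:5]=[CH:9][C@H:7]1[C:3](C1CC1)=[CH:2]2`. As drawn, from left to right, this step is a Diels-Alder reaction of a 2-pyrone with an alkyne.

Start with the pyrone, `O=c1o[cH:1][cH:5][cH:9][cH:7]1`. It is a six-membered ring that holds one oxygen atom and a carbonyl carbon. Going round from the ring oxygen you meet C1, C5, C9 and C7, and C7 is joined to the carbonyl carbon. So C1 and C7 are the two ends of a run of four ring carbons. Now take the alkyne, `C1CC1[C:3]#[CH:2]`. C3 carries the cyclopropyl group, and C2 carries a hydrogen. The drawing pairs C7 with C3 and C1 with C2, so the cyclopropyl group lands on the carbon next to C7.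

Then look at the product, `O=C1O[C@@H:1]2[CH:5]=[CH:9][C@H:7]1[C:3](C1CC1)=[CH:2]2`. The ring oxygen stays on C1 and the carbonyl carbon stays on C7, and each of these two atoms now has a new carbon neighbour. Three bridges join C1 and C7: the ring oxygen with the carbonyl carbon, C5 with C9, and C2 with C3. Other bonds shift as well. C7-C9 drops to a single bond, C5-C1 drops to a single bond, C9-C5 rises to a double bond, and C3-C2 goes from a triple bond to a double bond.

The path has a single stage. Two conventions come in here: energies are given in electronic energy at B3LYP-D3(BJ)/def2-SVP in the gas phase, unless something else is named, and a barrier is counted from the complex of the two partners, and bond orders are Wiberg bond orders in the IAO basis and charges are IAO charges.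

Now follow the path from the reactant end, with your eye on the pairs C7 and C3, and C1 and C2. At 26% of the stretch of the path in which the bonds change the electronic energy at B3LYP-D3(BJ)/def2-SVP in the gas phase is 24.2 kcal/mol above the complex of the two partners, with C7-C3 at 2.49 Å (bond order 0.15), C1-C2 at 2.23 Å (0.24).

Where does the transition state lie? The transition state lies at 38% of the stretch of the path in which the bonds change.

How high does it stand? The calculation gives a 26.3 kcal/mol barrier in electronic energy above the complex of the two partners at B3LYP-D3(BJ)/def2-SVP in the gas phase. Beside it stands a 28.7 kcal/mol barrier in electronic energy above the complex of the two partners at ωB97M-V/def2-TZVP//B3LYP-D3(BJ)/def2-SVP in the gas phase.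

How far have the two forming bonds come there? The two forming bonds have made 34% of their change in bond order at the transition state, on average: by that measure (under 40% early, over 60% late) it is early; where it lies on the way, in per cent of the stretch, is another measure.

Beyond the transition state, return to C7-C3 and C1-C2. At 75% of the stretch of the path in which the bonds change the electronic energy at B3LYP-D3(BJ)/def2-SVP in the gas phase is 2.7 kcal/mol above the complex of the two partners, with C7-C3 at 2.00 Å (bond order 0.69), C1-C2 at 1.65 Å (0.89). The point at 75% of that stretch is not the path's end: its energy stands 32.0 kcal/mol above the minimum at the product end of the path. The path as a whole comes with a reaction energy in electronic energy between the minima at the two ends of the path at B3LYP-D3(BJ)/def2-SVP in the gas phase that comes to -29.3 kcal/mol.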